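In `[CH2:6]=[N+:7]([O-:1])CC` the three labelled atoms form a chain: the methylene carbon C6, the nitrogen N7 and the oxygen O1. N7 bears an ethyl group and the formal positive charge. It is double-bonded to C6 and single-bonded to O1, and O1 bears the formal negative charge. C6 carries two hydrogens. In `[S:4]=[C:3]=[N:8]c1ccccc1` the atoms that take up new bonds are C3 and S4. C3 stands between two double bonds, one to S4 and one to N8, and N8 bears a phenyl group. S4 is a terminal atom. So the ethyl group sits on N7, in the middle of the chain, and the phenyl group sits on N8, next to C3.

Drawn in full, the reaction is `CC[N+:7](=[CH2:6])[O-:1].c1ccc([N:8]=[C:3]=[S:4])cc1>>CC[N:7]1[CH2:6][S:4]/[C:3](=[N:8]\c2ccccc2)[O:1]1`.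

The step drawn here, read from left to right, is a 1,3-dipolar cycloaddition of a nitrone to an isothiocyanate.

This way round at the carbon-sulfur double bond is one of several ways in which these two partners could add: at either double bond of the isothiocyanate group, and either way round at each; calculation alone does not settle which way such partners take in an experiment.

The drawing says which bonds must change. C6-S4 forms and O1-C3 forms, so S4 ends up on the methylene carbon and O1 on C3. C6-N7 drops to a single bond, and S4-C3 drops to a single bond. The drawn product `CC[N:7]1[CH2:6][S:4]/[C:3](=[N:8]\c2ccccc2)[O:1]1` holds a five-membered ring. Its ring runs through N7, C6, S4, C3 and O1, and the ethyl group stays on N7. N8 with its phenyl group stands outside this ring, double-bonded to C3. The product as drawn carries no formal charges.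

The path can now be followed from the reactant end. Throughout, energies are given in electronic energy at B3LYP-D3(BJ)/def2-SVP in the gas phase and a barrier is counted from the complex of the two partners, unless something else is named. Charges are IAO charges and bond orders are Wiberg bond orders in the IAO basis. The two bonds to look at are C6-S4, between S4 and the methylene carbon, and O1-C3, between O1 and the carbon that carries S4 and N8. At 1% of the stretch of the path in which the bonds change, the electronic energy at B3LYP-D3(BJ)/def2-SVP in the gas phase is 10.9 kcal/mol above the complex of the two partners, with C6-S4 at 3.08 Å (bond order 0.04), O1-C3 at 2.47 Å (0.08).

Where does the transition state lie on this stretch? The transition state is reached at 50% of the stretch of the path in which the bonds change.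

How high does it stand? The calculation gives a barrier of 17.1 kcal/mol above the complex of the two partners, in electronic energy at B3LYP-D3(BJ)/def2-SVP in the gas phase. Beside it stands a barrier of 15.9 kcal/mol above the complex of the two partners, in electronic energy at ωB97M-V/def2-TZVP//B3LYP-D3(BJ)/def2-SVP in the gas phase.

How far have the bond changes come at the transition state? Judged by how far the bond changes have come at the transition state, 34% on average (under 40% early, over 60% late), the transition state is early; the per cent of the stretch says where it lies on the way, which is another measure. The path has a single stage.

On the far side of the transition state, S4 and O1 are again the atoms to follow, in C6-S4 and O1-C3. At 98% of the stretch of the path in which the bonds change, the electronic energy at B3LYP-D3(BJ)/def2-SVP in the gas phase is 1.3 kcal/mol above the complex of the two partners, with C6-S4 at 1.95 Å (bond order 0.87), O1-C3 at 1.41 Å (0.97).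

The point at 98% of that stretch is not the path's end: its energy stands 5.3 kcal/mol above the minimum at the product end of the path. The step has a -4.0 kcal/mol reaction energy between the minima at the two ends of the path, in electronic energy at B3LYP-D3(BJ)/def2-SVP in the gas phase. This step's reaction energy is better taken from ωB97M-V/def2-TZVP, which on the same geometries gives -12.7 kcal/mol.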